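Each reactant is a four-membered ring of three carbons and one oxygen, drawn with a double bond between two of the ring carbons. In `C[C:6]1=[CH:3][O:4][C@H:8]1C(C)(C)C` and `C[C:6]1=[CH:3][O:4][C@H:8]1c1ccoc1` alike, C3 carries a hydrogen and is bonded to O4, C6 carries a methyl group, and C8 sits between C6 and O4. The one change stands on C8: a tert-butyl group in one member, a 3-furyl group in the other. In the step, O4-C8 breaks, C3-C6 drops to a single bond, and both C6-C8 and O4-C3 rise to double bonds. The group therefore stands directly on an atom that gives up a bond.

What should such a group do to the barrier? The forecaster pictured C8 flattening during the opening, with the breaking bond turning into an orbital that joins the growing conjugated system. A group able to overlap with that orbital should stabilise the transition state. The 3-furyl group should conjugate with it, and this delocalization would be missing from the reactant. The forecaster thought the tert-butyl group offered no such conjugation. The forecaster expected the 3-furyl member to have the lower barrier, and it guessed a size for the gap between the two.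

Unless something else is named, an energy here is an electronic energy at ωB97M-V/def2-TZVP on geometries from B3LYP-D3(BJ)/def2-SVP in the gas phase, and a barrier is counted from the reactant at its lowest located minimum. On the order of the two members, the blind forecast that the 3-furyl member would have the lower barrier holds: the barrier in electronic energy above the reactant at its lowest located minimum at ωB97M-V/def2-TZVP//B3LYP-D3(BJ)/def2-SVP in the gas phase for the 3-furyl member, 30.6 kcal/mol, is lower than that for the tert-butyl member, 33.2 kcal/mol. The blind forecast of 2.5 kcal/mol for the gap by which the 3-furyl member would lie below the other, both barriers taken in electronic energy above the reactant at its lowest located minimum at ωB97M-V/def2-TZVP//B3LYP-D3(BJ)/def2-SVP in the gas phase, came out 0.1 kcal/mol too small, which counts as a hit. In the calculation, the barrier in electronic energy above the reactant at its lowest located minimum at ωB97M-V/def2-TZVP//B3LYP-D3(BJ)/def2-SVP in the gas phase of the 3-furyl member lies 2.6 kcal/mol below that of the tert-butyl member.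

Now the transition state of each member. The group stands on C8, at one end of the breaking bond. The bond to ask about next is O4-C8. The bond orders are of Wiberg's kind, in the IAO basis, at B3LYP-D3(BJ)/def2-SVP. How far has that bond gone at each saddle point? The share of its change in bond order that O4-C8 has made at the transition state of the tert-butyl member, 52%, and that at the transition state of the 3-furyl member, 55%, are about the same. Seen along the whole path, the transition state is central in both members.

Where does each step end? The open chains `C/[C:6]([CH:3]=[O:4])=[CH:8]/C(C)(C)C` and `C/[C:6]([CH:3]=[O:4])=[CH:8]/c1ccoc1` each hold a carbonyl group at C3. The double bond at C8 carries the tert-butyl group in one chain and the 3-furyl group in the other. The reaction energy in electronic energy between the separate, relaxed molecules of the two sides at ωB97M-V/def2-TZVP//B3LYP-D3(BJ)/def2-SVP in the gas phase for the tert-butyl member, -18.0 kcal/mol, is higher than that for the 3-furyl member, -23.4 kcal/mol.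

How far does the gap hang on the method used for the energies? The barrier in electronic energy above the reactant at its lowest located minimum at B3LYP-D3(BJ)/def2-SVP in the gas phase for the tert-butyl member, 29.6 kcal/mol, is higher than that for the 3-furyl member, 24.9 kcal/mol.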